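The bonds to be made in `C/[N:5]=[N+:2](/C)[O-:7].C[CH:9]=[CH2:8]>>C[N:5]1[N:2](C)[O:7][CH2:8][C@@H:9]1C` are N5-C9 and O7-C8, and none is to be broken outright. One partner, `C/[N:5]=[N+:2](/C)[O-:7]`, is an azoxy compound, and the other, `[CH2:8]=[CH:9]C`, is propene. In the azoxy compound N5 carries one methyl group and a double bond to N2. N2 carries the second methyl group as well as O7, and it bears the formal positive charge, while O7, bonded to N2 alone, bears the formal negative charge. As drawn, the two methyl groups stand trans across the double bond. The three atoms N5, N2 and O7 make up a chain, and its two ends, N5 and O7, are the atoms that take up the new bonds. In propene the double bond joins C9, which carries the methyl group and one hydrogen, to C8, the methylene end. The drawn connectivity pairs N5 with C9, the carbon bearing the methyl group, and O7 with C8.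

The product `C[C@H:9]1[CH2:8][O:7][N:2](C)[N:5]1C` is a saturated ring of five atoms, read round as N5, N2, O7, C8 and C9. N5-N2 drops to a single bond, and C9-C8 drops to a single bond. N2-O7 is drawn single on both sides of the equation. The formal charges are gone from the product: N2 and O7 are neutral there, and so is N5, which has three single bonds, to its methyl group, to N2 and to C9. C9 is a stereocentre, and the product is drawn as one enantiomer. All three methyl groups keep their places, no hydrogen moves, and every atom of both partners ends up in the ring or on it. The transition state between the two sides is exo, and at that saddle point the reacting atoms form a ring of five atoms.

Each number in a solvent rests on single points at the gas-phase geometries, in electronic energy at B3LYP-D3(BJ)/def2-SVP, and is set against the gas phase; the barrier is counted from the complex of the two partners; up to 0.5 kcal/mol counts as about the same. The calculation gives a barrier of 30.4 kcal/mol in the gas phase. In the conductor-like model acetonitrile raises the barrier by 1.2 kcal/mol and toluene raises it by 0.7 kcal/mol. In SMD acetonitrile raises the barrier by 1.0 kcal/mol and toluene raises it by 0.6 kcal/mol. Which of the two continuum models is used, the conductor-like one or SMD, moves the barrier by no more than 0.5 kcal/mol for either solvent. The charges are IAO charges. The labelled atoms are N5, N2 and O7 of the azoxy compound and C9 and C8 of propene: N5-C9 and O7-C8 form, N5-N2 and C9-C8 each drops to a single bond, and N2-O7 stands between two of these atoms, drawn single on both sides. The labelled atoms bear 0.36 e less charge, whatever its sign, at the transition state than at the reactant end of the path. Take the 7,221 steps computed alike whose labelled atoms bear over 0.10 e less charge, signs aside, at the transition state: in every 100 of them acetonitrile in the conductor-like model lowers the barrier in 31, leaves it about the same in 37 and raises it in 32; this step is among the 32 with the higher barrier; in SMD acetonitrile raises this step's barrier.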